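`O[C@H]1CO[CH:3]=[N:1][CH2:8]1`

Student: How much does the barrier of this hydrogen shift move when the same saddle point is evaluated with other functionals?

Tutor: Let us begin with the bonds. C8-H8 breaks and N1-H8 forms; that is the whole list of bonds that are made or lost as drawn. The starting ring is `O[C@H]1CO[CH:3]=[N:1][CH2:8]1`. In it N1 carries a double bond to C3, C3 is also joined to the ring oxygen, and C8 is the methylene carbon next to N1, with the hydroxyl-bearing carbon on its other side. H8 leaves C8 and lands on the neighbouring atom N1. The result is `O[C@H]1C[O+]=[CH:3][NH:1][CH-:8]1`, drawn with a negative formal charge on C8 and a positive one on the ring oxygen, which now holds the double bond to C3. At the saddle point the reacting atoms N1, C8 and H8 form a ring of three atoms.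

The saddle point and the minima on both sides of it were optimised at B3LYP-D3(BJ)/def2-SVP; every other method is applied as a single point on those geometries. That leaves three questions. How high is the barrier at each method? What does the step cost between its two end minima? And by how much does each method move the barrier away from the value of the geometries' own method?

A convention comes before any energy: unless something else is named, an energy here is an electronic energy at B3LYP-D3(BJ)/def2-SVP in the gas phase, and a barrier is counted from the minimum at the reactant end of the path.

For the hydrogen shift the calculation gives a barrier of 71.9 kcal/mol in electronic energy above the minimum at the reactant end of the path at B3LYP-D3(BJ)/def2-SVP in the gas phase. Taking the functionals one after another, on the geometries optimised at B3LYP-D3(BJ)/def2-SVP, the saddle point's and those of the minima on both sides, the barrier in electronic energy above the minimum at the reactant end of the path in the gas phase comes to 71.7 kcal/mol at B3LYP/def2-SVP, 74.9 kcal/mol at M06-2X/def2-TZVP, 75.6 kcal/mol at ωB97M-V/def2-TZVP and 71.9 kcal/mol at B3LYP-D3(BJ)/def2-SVP.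

Now the reaction energies, in the same order. With the geometries' own method the calculation gives a reaction energy of 37.2 kcal/mol in electronic energy between the minima at the two ends of the path at B3LYP-D3(BJ)/def2-SVP in the gas phase. Leaving the dispersion term away, it gives a reaction energy of 37.1 kcal/mol in electronic energy between the minima at the two ends of the path at B3LYP/def2-SVP//B3LYP-D3(BJ)/def2-SVP in the gas phase. The next functional yields a reaction energy of 40.7 kcal/mol in electronic energy between the minima at the two ends of the path at M06-2X/def2-TZVP//B3LYP-D3(BJ)/def2-SVP in the gas phase. The third yields a reaction energy of 41.9 kcal/mol in electronic energy between the minima at the two ends of the path at ωB97M-V/def2-TZVP//B3LYP-D3(BJ)/def2-SVP in the gas phase.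

That brings us to your actual question, the shifts of the barrier. According to the calculation, going from B3LYP-D3(BJ)/def2-SVP to B3LYP/def2-SVP//B3LYP-D3(BJ)/def2-SVP, in electronic energy in the gas phase, moves the barrier, counted from the minimum at the reactant end of the path, by 0.2 kcal/mol, which counts as about the same. Next in line, going from B3LYP-D3(BJ)/def2-SVP to M06-2X/def2-TZVP//B3LYP-D3(BJ)/def2-SVP, in electronic energy in the gas phase, raises the barrier, counted from the minimum at the reactant end of the path, by 3.0 kcal/mol. Finally, going from B3LYP-D3(BJ)/def2-SVP to ωB97M-V/def2-TZVP//B3LYP-D3(BJ)/def2-SVP, in electronic energy in the gas phase, raises the barrier, counted from the minimum at the reactant end of the path, by 3.7 kcal/mol.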